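`C/[N+:9]([CH2-:2])=[CH:3]/[C:6](C)=O.c1ccc([C:4]#[CH:5])nc1>>C[N:9]1[CH2:2][CH:5]=[C:4](c2ccccn2)[C@H:3]1[C:6](C)=O`

`CC/[CH:3]=[N+:9](/C)[CH2-:2].c1ccc([C:4]#[CH:5])nc1>>CC[C@H:3]1[N:9](C)[CH2:2][CH:5]=[C:4]1c1ccccn1`

The two reactions shown share their class: either one, taken from left to right as drawn, is a 1,3-dipolar cycloaddition of an azomethine ylide to an alkyne.

Same in the acetyl member and the ethyl member: the alkyne on the left-hand side, `[CH:5]#[C:4]c1ccccn1`, where C5 is the terminal carbon with its hydrogen and C4 carries a pyridine ring, attached through the ring carbon next to the ring nitrogen. Its partner on the left is, in each member, an azomethine ylide: a methylene end C2 with a formal negative charge, N9 with a formal positive charge and a methyl group, and C3 with one hydrogen, double-bonded to N9. The right-hand side is one molecule in each member, a five-membered ring of N9, C2, C5, C4 and C3, with no formal charges.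

Two bonds form, C3-C4 and C2-C5. C4-C5 is triple on the left and double on the right; C3-N9 is double on the left and single on the right. No pair of bonded atoms comes apart entirely.

The one changed group hangs on C3: an acetyl group in the acetyl member, with C6 as its carbonyl carbon, and an ethyl group in the ethyl member. It stands directly on an atom whose bonds change, on both sides: on the left C3 is the carbon of the C3-N9 double bond, and on the right it is a ring carbon bonded to N9 and C4.

In the solvent model no structure is relaxed again: reactants and products stand as optimised in the gas phase; which member has the lower, that is the more negative, reaction energy is said only for differences above 1.0 kcal/mol; either member's reaction energy is a difference between the separate, relaxed molecules of the two sides: right-hand side less left-hand side; only the medium changes; the reaction energies stay electronic and at B3LYP-D3(BJ)/def2-SVP.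

In the gas phase, -73.5 kcal/mol is computed as the reaction energy of the acetyl member, -89.2 kcal/mol as that of the ethyl member; the ethyl member's reaction energy is the lower of the two, by 15.7 kcal/mol.

Taken in a conductor-like polarizable continuum model of acetonitrile, the reaction energy is -66.0 kcal/mol in the acetyl member's case and -85.2 kcal/mol in the ethyl member's, so that the ethyl member lies 19.2 kcal/mol lower.

On paper, the ethyl member's reaction forwards and the acetyl member's backwards add up to an exchange, whose energy is the ethyl member's reaction energy less the acetyl member's.

The acetyl member's reaction energy shifts by +7.5 kcal/mol between the gas phase and the conductor-like model of acetonitrile; the ethyl member's shifts by +4.0 kcal/mol; the difference reads -15.7 kcal/mol in the gas phase and -19.2 kcal/mol in the conductor-like model of acetonitrile and so changes by 3.5 kcal/mol.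

For 545 pairs from 374 reactions of the class, a reaction energy shifts by 4.2 kcal/mol in the median, a difference by 0.8 kcal/mol (sizes only); eight in ten differences change by 1.5 kcal/mol at most; a lower member is named in the gas phase in 468 pairs; in the conductor-like model of acetonitrile that member stays lower in 444, gives way in none, and the call is too close in 24; this pair was itself counted.

For a pair of the class that was not counted, carry the difference in the gas phase over unchanged; eight times out of ten the difference in the conductor-like model of acetonitrile lies within 1.5 kcal/mol of that; the lower member stays the lower in 444 of 468 pairs that can be ranked; one reaction energy alone shifts by 4.2 kcal/mol in the median, at least double the 0.8 kcal/mol of a difference; the accuracy of the continuum model is not what these counts test.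

This pair: a change of 3.5 kcal/mol in the difference, outside the 1.5 kcal/mol that covers eight pairs in ten; the ethyl member stays the lower member, in the gas phase and in the conductor-like model of acetonitrile.

How often such an estimate holds was counted on some computed cases of the class; for further cases it may hold less often.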